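`C[S:2][O:7][CH2:5][C:1]#[C:4]c1ccc(C(F)(F)F)cc1`

The ring in which the bonds change has five atoms at the saddle point: S2, O7, C5, C1 and C4, numbered as in the reaction `C[S:2][O:7][CH2:5][C:1]#[C:4]c1ccc(C(F)(F)F)cc1>>C[S@@:2](=[O:7])[C:4](c1ccc(C(F)(F)F)cc1)=[C:1]=[CH2:5]`. The left side is a sulfenate ester. A methyl group sits on S2, S2 is joined by a single bond to O7, O7 is joined to the methylene carbon C5, and C5 is attached to the alkyne carbon C1. The other alkyne carbon, C4, bears a benzene ring, and that ring carries a trifluoromethyl group at the position opposite the alkyne. Read along the chain, S2 and C4 are the two ends of the stretch S2, O7, C5, C1, C4, and in the reactant these two ends share no bond. The right side is an allene and a sulfoxide at once. S2 is now bonded to C4, and O7 is bonded to sulfur alone. C5 has become a terminal methylene carbon doubly bonded to C1, C1 is doubly bonded to C4, and C4 holds both the benzene ring and the sulfur. S2 keeps its methyl group and is drawn with a defined configuration in the product. Reactant and product are isomers, and no hydrogen changes its place. One bond forms and one breaks: C4-S2 is the new bond and C5-O7 is lost. Three further bonds change order. C1-C5 rises to a double bond, O7-S2 rises to a double bond, and C4-C1 is a triple bond in the reactant and a double bond in the product. The benzene ring and its trifluoromethyl group stand outside this list of bonds. The question now is how high the barrier of this rearrangement stands.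

No structure was relaxed in a solvent: each number there rests on single points at the gas-phase geometries and is set against the gas phase; energies are electronic, at B3LYP-D3(BJ)/def2-SVP, the barrier counted from the minimum at the reactant end of the path; 0.5 kcal/mol or less counts as about the same. For this rearrangement the calculation finds a barrier of 21.3 kcal/mol in the gas phase. The conductor-like model lowers the barrier by 0.3 kcal/mol in acetonitrile and lowers it by 0.1 kcal/mol in toluene: both count as about the same as in the gas phase. SMD raises the barrier by 0.2 kcal/mol in acetonitrile and raises it by 0.4 kcal/mol in toluene: both count as about the same as in the gas phase. For each solvent the two continuum models, the conductor-like one and SMD, give barriers within 0.5 kcal/mol of each other. Charges are IAO charges. The labelled atoms are, as drawn, S2, O7, C5, C1 and C4: at them C4-S2 forms, C5-O7 breaks, C1-C5 and O7-S2 gain double-bond character, and C4-C1 passes from a triple to a double bond. The labelled atoms bear 0.73 e more charge, whatever its sign, at the transition state than at the reactant end of the path. Of every 100 steps computed alike whose labelled atoms bear over 0.10 e more charge, signs aside, at the transition state, acetonitrile in the conductor-like model lowers the barrier in 64, leaves it about the same in 21 and raises it in 15: this step is one of the 21 with about the same barrier; in SMD acetonitrile leaves this step's barrier about the same.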